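The forecaster could see the drawn structures and the bonds that change, and it could see no number of the calculation. What exactly was there to look at? The step as drawn is `C[CH:3]=[N+:9]=[N-:2].CCC[C:7]1=[CH:8]CCC1>>CCC[C@:7]12CCC[C@H:8]1[C@H:3](C)[N:9]=[N:2]2`. The step drawn here, read from left to right, is a 1,3-dipolar cycloaddition of a diazo compound to an alkene. Partner A is `C[CH:3]=[N+:9]=[N-:2]`, which bears N2, C3 and N9, and partner B is `CCC[C:7]1=[CH:8]CCC1`, which bears C7 and C8.

Start with what the drawing alone can settle. C3 carries a methyl group and a hydrogen and is joined to N9, and N9 is joined to the terminal nitrogen N2. C7 carries the propyl chain, C8 carries a hydrogen, and both stand in a five-membered ring of carbons. Two bonds form, C3-C8 and N2-C7. C3-N9 drops to a single bond, and so does C8-C7. A new ring of five atoms closes through C3, N9, N2, C7 and C8, and it shares C7 and C8 with the ring already present.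

The drawing leaves three questions open: how long the forming bonds are at the saddle point, how far the bonds have come there, and how high the barrier stands. The forecaster reasoned that the carbon end of partner A would be its nucleophilic end. It reasoned that C3 would reach for C8 because approach to C8 should be easy. It expected N2 to have a harder time reaching C7 because of the propyl chain on that carbon. The forecaster concluded that C3-C8 would be the shorter distance at the transition state and N2-C7 the longer one. It argued that an unactivated alkene would offer no help through a lowered orbital gap. It expected that to push up the free-energy barrier above the complex, along with the price of locking two molecules into one. The forecaster expected a central transition state.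

Does the path even have a single saddle point to talk about? Along the path the bonds change in one stage. What, then, is the length of the bond to C8 at that point? The calculation has C3-C8 measuring 2.26 Å at the transition state. The forecast of 2.22 Å for C3-C8 was 0.04 Å too short, which counts as a hit. What of the bond to C7? The optimised structure has N2-C7 measuring 2.32 Å. The forecast of 2.55 Å for N2-C7 was 0.23 Å too long. A distance needs a yardstick, and the closed ring supplies one, with C3-C8 measuring 1.54 Å at the product end of the path and N2-C7 measuring 1.50 Å.

Distances alone do not say how much bonding exists, so bond orders have to be asked for. Bond orders are Wiberg bond orders in the IAO basis and charges are IAO charges, at B3LYP-D3(BJ)/def2-SVP. The forming bonds show a C3-C8 bond order of 0.33 at the transition state and an N2-C7 bond order of 0.26. What of the bonds that the reactants bring along? The same structure carries a C3-N9 bond order of 1.29 at the transition state, a C8-C7 bond order of 1.54 and an N9-N2 bond order of 2.26. How far has each forming bond come? C3-C8 has covered 33% of the way to its product bond order, and N2-C7 has covered 27% of the way to its product bond order. On average the two forming bonds stand at 30% of their change in bond order. The blind forecast that the transition state would be central does not hold: this is an early transition state.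

Has charge moved from one molecule to the other by then? Partner A has given up 0.05 e of charge at the transition state, and partner B has taken up 0.05 e of charge at the transition state.

Now for the energies: here the level is ωB97M-V/def2-TZVP//B3LYP-D3(BJ)/def2-SVP in the gas phase, energies are told in free energy (harmonic, 1 atm) and a barrier is measured from the complex of the two partners, save where something else is named. What separates the frontier orbitals of the two partners? The gap from the HOMO of partner A to the LUMO of partner B at B3LYP-D3(BJ)/def2-SVP, 6.4 eV, is larger than the gap from the HOMO of partner B to the LUMO of partner A at B3LYP-D3(BJ)/def2-SVP, 5.0 eV. What does it cost to bend each molecule into its saddle-point shape? Partner A needs 18.2 kcal/mol of electronic energy to distort partner A into its transition-state shape at B3LYP-D3(BJ)/def2-SVP in the gas phase. Partner B needs 7.6 kcal/mol of electronic energy to distort partner B into its transition-state shape at B3LYP-D3(BJ)/def2-SVP in the gas phase. Against these stands an electronic interaction energy of -14.2 kcal/mol between the two distorted partners at the transition state at B3LYP-D3(BJ)/def2-SVP in the gas phase. What does closing the ring deliver? The step comes with a -29.5 kcal/mol reaction energy at ωB97M-V/def2-TZVP//B3LYP-D3(BJ)/def2-SVP in the gas phase, in free energy (harmonic, 1 atm), between the minima at the two ends of the path.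

That leaves the last open question: how high is the climb? One figure is a barrier of 11.5 kcal/mol at B3LYP-D3(BJ)/def2-SVP in the gas phase, in electronic energy, above the separated molecules. Then comes a barrier of 24.2 kcal/mol at ωB97M-V/def2-TZVP//B3LYP-D3(BJ)/def2-SVP in the gas phase, in free energy (harmonic, 1 atm), above the complex of the two partners. The blind forecast of 28.0 kcal/mol for the barrier in free energy (harmonic, 1 atm) above the complex of the two partners at ωB97M-V/def2-TZVP//B3LYP-D3(BJ)/def2-SVP in the gas phase was 3.8 kcal/mol too high.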